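`CC1(C#N)CC[C:1](=[O+:9][O-:2])CC1`

Two methylene groups flank C1 in `CC1(C#N)CC[C:1](=[O+:9][O-:2])CC1>>CC1(C#N)CC[C:1]2(CC1)[O:9][O:2]2`, and the methyl and cyano groups share the ring carbon opposite C1. The step drawn here, read from left to right, is a closure of a carbonyl oxide to a dioxirane. In the reactant C1 is a ring carbon with a double bond to O9, and it bears no hydrogen. O9 carries a formal positive charge and is bonded to the terminal O2, which carries a formal negative charge. The two formal charges sit on adjacent oxygens, and the molecule as a whole is neutral. The reacting atoms form an open chain with C1 at one end and O2 at the other. The new bond, C1-O2, forms between the two ends of that chain. C1-O9 drops to a single bond in the same step. The product carries a three-membered ring of C1, O9 and O2, with both formal charges gone. C1 now bears two oxygens and two methylene groups and is the spiro atom shared by this ring and the six-membered carbocycle. Both barriers are electronic energies in the gas phase, counted from the reactant at its lowest located minimum, on geometries from B3LYP-D3(BJ)/def2-SVP. At M06-2X/def2-TZVP this step's barrier is 20.7 kcal/mol, at ωB97M-V/def2-TZVP 18.4 kcal/mol: a move by -2.3 kcal/mol. Of its class 32 steps are computed alike: for them that move has a median of -2.5 kcal/mol, and eight of ten lie between -2.8 kcal/mol and -2.3 kcal/mol: this step lies at the upper edge of that span. For a next step of this class computed alike, add the class's median to its barrier at M06-2X/def2-TZVP and allow 0.3 kcal/mol either way for the barrier at ωB97M-V/def2-TZVP: the sum lay that near in eight of ten or more of the steps counted. With no median added, this step's two barriers, 20.7 kcal/mol and 18.4 kcal/mol, are 2.3 kcal/mol apart; the median puts the sum at 18.2 kcal/mol, a distance of 0.2 kcal/mol: within the allowance. This step does not belong to the 32 steps counted.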